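Start with the drawing: `[CH2:7]=[S+:8][O-:4].O=C(C(F)(F)F)[C:2]1=[CH:3]CCC1>>O=C(C(F)(F)F)[C@@:2]12CCC[C@@H:3]1[CH2:7][S:8][O:4]2`

C2 carries a carbonyl group, and that carbonyl carbon carries a trifluoromethyl group. C3, next to it, carries one hydrogen and a ring methylene. C2 and C3 share the double bond. The ring in this molecule holds five carbons. C7 is a methylene end bonded to S8. S8 stands between C7 and O4, with a positive formal charge on S8 and a negative one on O4.

Now the right side. C7 is joined to C3 and O4 to C2, so a ring closes through C2, C3, C7, S8 and O4. The old ring and the new one share C3-C2. The formal charges are gone. The carbonyl group stays on C2. So two bonds must form: C7-C3 and O4-C2. C3-C2 drops to a single bond, and C7-S8 drops to a single bond.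

The step drawn here, read from left to right, is a 1,3-dipolar cycloaddition of a sulfine (a thiocarbonyl oxide) to an alkene. The ring that holds the reacting double bond sits under the dipole's middle atom, and the group on that ring's reacting carbon points away from that atom.

I fix my terms before I walk the path. For the energies, barriers are counted from the complex of the two partners; unless something else is named they are given in electronic energy, in the gas phase, at B3LYP-D3(BJ)/def2-SVP. For the bonds, by bond order is meant the Wiberg bond order in the IAO basis, by charge the IAO charge.

I have two new bonds and one path. Do C7-C3 and O4-C2 change together or one after the other? Along the path C7-C3 changes before O4-C2.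

Next, the saddle point. Where does the transition state lie? The transition state lies at 32% of the stretch of the path in which the bonds change. I look at C7-C3 and O4-C2 there. At 32% of the stretch of the path in which the bonds change the electronic energy at B3LYP-D3(BJ)/def2-SVP in the gas phase is 12.8 kcal/mol above the complex of the two partners, with C7-C3 at 2.04 Å (bond order 0.47), O4-C2 at 2.51 Å (0.19). Which of these two bonds has come further? C7-C3 is further along than O4-C2 at the transition state. And how far have the bond changes come? Judged by how far the bond changes have come at the transition state, 33% on average (under 40% early, over 60% late), the transition state is early; the per cent of the stretch says where it lies on the way, which is another measure.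

How high is the climb? The calculation gives a barrier in electronic energy above the complex of the two partners at B3LYP-D3(BJ)/def2-SVP in the gas phase that comes to 12.8 kcal/mol. Beside it stands a barrier in electronic energy above the complex of the two partners at ωB97M-V/def2-TZVP//B3LYP-D3(BJ)/def2-SVP in the gas phase that comes to 21.4 kcal/mol. The path has a single stage.

I turn back to C7-C3 and O4-C2 once more. At 99% of the stretch of the path in which the bonds change the electronic energy at B3LYP-D3(BJ)/def2-SVP in the gas phase is 22.6 kcal/mol below the complex of the two partners, with C7-C3 at 1.54 Å (bond order 0.99), O4-C2 at 1.63 Å (0.83). At 99% of that stretch the path is not yet at its end: the energy there lies 8.8 kcal/mol above the minimum at the product end of the path. For the whole step I have a reaction energy of -31.4 kcal/mol in electronic energy between the minima at the two ends of the path at B3LYP-D3(BJ)/def2-SVP in the gas phase. Oxidised sulfur needs a larger basis than def2-SVP. For steps of this kind the more reliable ωB97M-V/def2-TZVP puts the reaction energy about 4 kcal/mol higher than B3LYP-D3(BJ)/def2-SVP does, which would make it about -27 kcal/mol for this step.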